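In `[CH:5]#[N+:3][NH-:1].CN(C)C(=O)[CH:2]=[CH2:7]>>CN(C)C(=O)[C@@H:2]1[NH:1][N:3]=[CH:5][CH2:7]1`, the bonds to make are C5-C7 and N1-C2, and the multiple bonds to cut back are C5-N3 and C7-C2. As drawn, from left to right, this step is a 1,3-dipolar cycloaddition of a nitrile imine to an alkene.

The small partner is a chain of three atoms: C5, N3 and N1. C5 carries one hydrogen and is triply bonded to N3. N3 carries the formal plus charge and has a single bond to N1. N1 carries one hydrogen and the formal minus charge. Those two hydrogens are the only substituents on the chain.

The other partner is an alkene with a double bond between C7 and C2. C7 is a methylene end with two hydrogens. C2 carries one hydrogen and the carbonyl carbon of a dimethylamide group, whose nitrogen bears two methyl groups. That group stays as drawn and has no bond on the list of changes.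

The pairing of the ends reads straight off the labels: the carbon end of the chain, C5, meets the methylene end, C7, and the nitrogen end, N1, meets C2, the carbon that bears the amide. C7-C2 drops to a single bond, and C5-N3 goes from triple to double.

The new ring in the product has five atoms, C2, N1, N3, C5 and C7, and carries no formal charge. N1 keeps its hydrogen and now bears C2. C5 keeps its hydrogen and now bears C7. C2, with its hydrogen and the dimethylamide group, is a stereocentre, drawn as a single configuration.

The geometries come from B3LYP-D3(BJ)/def2-SVP; the barriers, electronic energies in the gas phase, count from the complex of the two partners. The barriers here count from the complex to which the two molecules first bind: at B3LYP-D3(BJ)/def2-SVP it lies 10.1 kcal/mol below them, and from them the barrier would read -1.7 kcal/mol, a negative number. One caution: in a basis of this size each partner borrows the other's basis functions once the two are close, which lowers the complex and the transition state by a few kcal/mol against the separated molecules (basis-set superposition). This step's barrier is 8.4 kcal/mol at B3LYP-D3(BJ)/def2-SVP and 9.0 kcal/mol at ωB97M-V/def2-TZVP: it moves by +0.6 kcal/mol. In its class, 285 steps computed alike, the same change comes to +1.8 kcal/mol in the median and to between +0.5 kcal/mol and +3.1 kcal/mol in eight of ten: this step lies inside that span. The barrier at B3LYP-D3(BJ)/def2-SVP with the class's median added came within 1.3 kcal/mol of the barrier at ωB97M-V/def2-TZVP in eight of ten or more of these steps: allow for as much on a next step of the class. This step's own sum, 10.2 kcal/mol, misses its barrier at ωB97M-V/def2-TZVP by 1.2 kcal/mol: within the allowance; without the median added the miss is 0.6 kcal/mol; this step is one of the 285 steps counted.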